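The two partners are `C[CH:9](C)/[N:8]=[CH:7]\O` and `[O:1]=[CH2:6]`, and they end as `C[C:9](C)=[N:8][CH:7](O)[CH2:6][OH:1]`. In the partner that holds nitrogen, C9 carries two methyl groups and the hydrogen H9, and it is bonded to N8. N8 is doubly bonded to C7, and C7 carries a hydroxyl group and one hydrogen. The other partner is a carbonyl group alone, C6 with two hydrogens and O1.

Which bonds must change? C7-C6 forms, O1-H9 forms, and C9-H9 breaks. C7-N8 drops to a single bond, C9-N8 rises to a double bond, and C6-O1 drops to a single bond. The atoms C9, H9, O1, C6, C7 and N8 make up a ring of six at the transition state.

What would one expect from the structures alone? The forecaster mistakenly reasoned that the hydroxyl group pushes electron density onto C7 and makes it a nucleophile toward C6; in fact the hydroxyl's donation makes N8 the nucleophilic end of the double bond. On that mistaken premise, the carbon-carbon bond was expected to change before the bond from C9 to H9 gives way. The forecaster judged a charge-separated intermediate to be disfavoured without a solvent, so it expected a single stage through one transition state. The forecaster thought the transition state would be central, with the new carbon-carbon bond partly made and the hydrogen about midway. For the height of the climb, the forecaster argued that the hydroxyl group and the neighbouring nitrogen should ease the reaction below what plain alkenes need with the same carbonyl partner.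

Two conventions come before any number. On energies, what follows is electronic energy at B3LYP-D3(BJ)/def2-SVP in the gas phase wherever nothing else is named, with each barrier counted from the complex of the two partners. On bonds, by bond order is meant the Wiberg bond order in the IAO basis.

Where do the atoms stand at the reactant end of the path? The things to look at are the gap between C7 and C6 and the place of H9 between C9 and O1: 1% into the stretch of the path in which the bonds change, the electronic energy at B3LYP-D3(BJ)/def2-SVP in the gas phase stands at 9.9 kcal/mol above the complex of the two partners; C7-C6 is 2.72 Å long (bond order 0.03), O1-H9 is 1.85 Å long (0.05), C9-H9 is 1.10 Å long (0.86).

Where does the top lie? In the calculation, the transition state lies at 61% of the stretch of the path in which the bonds change. As to its character, the blind forecast that the transition state would be central holds: judged by how far the bond changes have come, the transition state is central.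

How high is that top? The path's own level has a barrier in electronic energy above the complex of the two partners at B3LYP-D3(BJ)/def2-SVP in the gas phase that comes to 35.6 kcal/mol. A single-point energy on the same geometries yields a barrier in electronic energy above the complex of the two partners at ωB97M-V/def2-TZVP//B3LYP-D3(BJ)/def2-SVP in the gas phase that comes to 42.5 kcal/mol. The blind forecast of 27.0 kcal/mol for the barrier in electronic energy above the complex of the two partners at B3LYP-D3(BJ)/def2-SVP in the gas phase came out 8.6 kcal/mol too low.

What does the molecule look like beyond the top? The same three bonds are the ones to watch, H9 above all: 74% into the stretch of the path in which the bonds change, the electronic energy at B3LYP-D3(BJ)/def2-SVP in the gas phase stands at 26.0 kcal/mol above the complex of the two partners; C7-C6 is 2.01 Å long (bond order 0.66), O1-H9 is 1.00 Å long (0.73), C9-H9 is 1.67 Å long (0.11).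

Does the path pause anywhere between its two ends? Regarding its shape, the blind forecast that the path would run in one stage holds: along the path the bonds change in one stage.

Which bond moves when? For the carbon-carbon bond, C7-C6 reaches half of its change at 65% of the stretch of the path in which the bonds change. For the bond that is given up, C9-H9 reaches half of its change at 59% of that stretch. The sequence: the blind forecast that C7-C6 would change before C9-H9 along the path has the numbers leaning against it: they put C9-H9 ahead, though not by enough on every measure for a firm call.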